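Start with the drawn structures. In `CC(C)(C)[CH:7]=[C:5]=O` the terminal carbon C7 carries a tert-butyl group and one hydrogen, and it is doubly bonded to C5, which also holds the carbonyl oxygen. In `[O:6]=[C:3]=CF` the central carbon C3 is doubly bonded to O6 on one side and, on the other, to a carbon that bears fluorine and hydrogen. The product `CC(C)(C)[C@H:7]1[C:5](=O)[O:6]/[C:3]1=C/F` is drawn with a four-membered ring. Its ring atoms are C7, C5, O6 and C3. C7-C3 forms as a new bond and C5-O6 closes the ring. C7-C5 drops to a single bond, and C3-O6 drops to a single bond. The tert-butyl group stays on C7, C5 keeps its carbonyl oxygen, and C3 keeps a double bond to the fluorine-bearing carbon, now outside the ring.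

As drawn, from left to right, this step is a [2+2] cycloaddition of two ketenes to a 4-alkylidene beta-lactone (the diketene type).

The forecaster pictured a twisted saddle point in which charge would separate along the way. It reasoned that the tert-butyl group on C7 would raise the barrier somewhat relative to a ketene without that group. It also reasoned that the entropic cost of bringing two molecules together would add to the climb, which is a mistake here, since the barrier being forecast is an electronic energy and has no entropy term. For the overall energy, the forecaster argued that the loss of two cumulated double bonds should release energy. It concluded that the four-membered ring would give back part of that gain.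

To put energies on the step, unless something else is named, an energy here is an electronic energy at ωB97M-V/def2-TZVP on geometries from B3LYP-D3(BJ)/def2-SVP in the gas phase, and a barrier is counted from the separated molecules.

How high is the saddle point above the two ketenes? The calculation arrives at a barrier of 9.6 kcal/mol in electronic energy above the separated molecules at ωB97M-V/def2-TZVP//B3LYP-D3(BJ)/def2-SVP in the gas phase. The blind forecast of 26.0 kcal/mol for the barrier in electronic energy above the separated molecules at ωB97M-V/def2-TZVP//B3LYP-D3(BJ)/def2-SVP in the gas phase came out 16.4 kcal/mol too high.

The step as a whole is a second matter: the calculation finds a -43.2 kcal/mol reaction energy in electronic energy between the separate, relaxed molecules of the two sides at ωB97M-V/def2-TZVP//B3LYP-D3(BJ)/def2-SVP in the gas phase. The blind forecast of -20.0 kcal/mol for the reaction energy in electronic energy between the separate, relaxed molecules of the two sides at ωB97M-V/def2-TZVP//B3LYP-D3(BJ)/def2-SVP in the gas phase came out 23.2 kcal/mol too high.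

That barrier is one number for one saddle point, and the geometries can stay fixed while the energy is evaluated anew. Across the levels, on the geometries optimised at B3LYP-D3(BJ)/def2-SVP, the saddle point's and those of the minima on both sides, the barrier in electronic energy above the separated molecules in the gas phase comes to 6.3 kcal/mol at B3LYP-D3(BJ)/def2-SVP, 10.0 kcal/mol at B3LYP-D3(BJ)/def2-TZVP, 6.6 kcal/mol at M06-2X/6-31G(d), 6.4 kcal/mol at PBE0-D3(BJ)/def2-TZVP and 9.6 kcal/mol at ωB97M-V/def2-TZVP. Each of these can be read against the level that produced the geometries. Taken from that reference, in electronic energy in the gas phase, the change from B3LYP-D3(BJ)/def2-SVP to B3LYP-D3(BJ)/def2-TZVP//B3LYP-D3(BJ)/def2-SVP raises the barrier, counted from the separated molecules, by 3.7 kcal/mol. Two further comparisons share the reference: in electronic energy in the gas phase, the change from B3LYP-D3(BJ)/def2-SVP to M06-2X/6-31G(d)//B3LYP-D3(BJ)/def2-SVP moves the barrier, counted from the separated molecules, by 0.3 kcal/mol, which counts as about the same, and in electronic energy in the gas phase, the change from B3LYP-D3(BJ)/def2-SVP to PBE0-D3(BJ)/def2-TZVP//B3LYP-D3(BJ)/def2-SVP moves the barrier, counted from the separated molecules, by 0.1 kcal/mol, which counts as about the same.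

The last variation is the medium, with two continuum models for each of two solvents. For the first solvent, going from the gas phase to a conductor-like polarizable continuum model of acetonitrile at B3LYP-D3(BJ)/def2-SVP, in electronic energy, lowers the barrier, counted from the separated molecules, by 4.3 kcal/mol, while going from the gas phase to the SMD (solvation model based on density) continuum model of acetonitrile at B3LYP-D3(BJ)/def2-SVP, in electronic energy, lowers the barrier, counted from the separated molecules, by 4.5 kcal/mol. The second solvent comes next in the same pairing: going from the gas phase to a conductor-like polarizable continuum model of toluene at B3LYP-D3(BJ)/def2-SVP, in electronic energy, lowers the barrier, counted from the separated molecules, by 2.3 kcal/mol, while going from the gas phase to the SMD (solvation model based on density) continuum model of toluene at B3LYP-D3(BJ)/def2-SVP, in electronic energy, lowers the barrier, counted from the separated molecules, by 1.8 kcal/mol.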